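`C[C:6]1=[C:2](C(F)(F)F)[CH2:3][O:8][S@@:7](=O)[CH2:9]1>>C[C:6]([C:2](C(F)(F)F)=[CH2:3])=[CH2:9].O=[S:7]=[O:8]`

`COC(=O)[C:2]1=[C:6](C)[CH2:9][S@:7](=O)[O:8][CH2:3]1>>COC(=O)[C:2]([C:6](C)=[CH2:9])=[CH2:3].O=[S:7]=[O:8]`

One class holds both reactions shown: taken from left to right as drawn, either one is a retro-hetero-Diels-Alder loss of sulfur dioxide from a sultine to a diene.

Both the trifluoromethyl member and the methoxycarbonyl member start from one molecule, a six-membered ring of C2, C3, O8, S7, C9 and C6, with one further oxygen on S7 outside the ring. Both end as two molecules: sulfur dioxide, which holds S7, O8 and that outer oxygen, and an open-chain diene on the carbon chain C9, C6, C2, C3.

The bond changes are the same in both members. C9-S7 and C3-O8 are gone on the right-hand side, and the ring is gone with them. C9-C6, C2-C3 and O8-S7 are single bonds on the left-hand side and double bonds on the right-hand side, while C6-C2 drops to a single bond.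

One group is changed: the trifluoromethyl member has a trifluoromethyl group on C2, and the methoxycarbonyl member has a methoxycarbonyl group on that atom. On the left-hand side the group sits on a ring carbon of the C6-C2 double bond. On the right-hand side it sits on the diene carbon of the C2-C3 double bond. Either way it stands directly on an atom whose bonds change and next to C3 and C6. O8 and C9 are two bonds from C2, and S7 is three.

Either member's reaction energy is a difference between the separate, relaxed molecules of the two sides: right-hand side less left-hand side; reactants and products keep the structures optimised at B3LYP-D3(BJ)/def2-SVP, where their harmonic frequencies are computed as well; only the kind of energy changes; level and medium stay B3LYP-D3(BJ)/def2-SVP and the gas phase; reaction energies are ranked with their signs, the more negative being the lower, and not ranked at 1.0 kcal/mol or less apart; in the free energies the temperature is 298.15 K and each molecule is an ideal gas at 1 atm; two product molecules have more free motion than the one reactant had, and only the free energy counts that gain of entropy.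

In electronic energy, 13.3 kcal/mol is computed as the reaction energy of the trifluoromethyl member, 16.9 kcal/mol as that of the methoxycarbonyl member: a difference of 3.6 kcal/mol, and the trifluoromethyl member lies lower.

The trifluoromethyl member has a reaction energy of -1.8 kcal/mol in free energy, the methoxycarbonyl member one of 1.3 kcal/mol, so that the trifluoromethyl member lies 3.1 kcal/mol lower.

The difference, the methoxycarbonyl member's reaction energy less the trifluoromethyl member's, is itself a reaction energy: that of a formal exchange, the methoxycarbonyl member's reaction run forwards and the trifluoromethyl member's run backwards.

As the kind of energy changes, the trifluoromethyl member's reaction energy shifts by -15.1 kcal/mol, the methoxycarbonyl member's by -15.6 kcal/mol; with its sign, the difference is +3.6 kcal/mol before and +3.1 kcal/mol after the change, 0.5 kcal/mol apart.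

Within the class (306 counted pairs from 266 reactions), a pair's difference changes by a median of 0.4 kcal/mol, against 16.2 kcal/mol for a reaction energy alone, both as sizes; in eight pairs out of ten the change is 0.7 kcal/mol or less; 159 pairs can be ranked in electronic energy, and in free energy the ranking is unchanged in 138, reversed in none and lost, as too close, in 21; the pairs counted for the class include this pair.

In the case of one more pair from this class, take the difference as it stands in electronic energy and use that value in free energy: eight pairs out of ten stay within 0.7 kcal/mol; the lower member stays the lower in 138 of 159 pairs that can be ranked; single reaction energies are shifted at least twice as much, 16.2 kcal/mol against 0.4 kcal/mol in the median; the 0.7 kcal/mol reflects how the differences scatter, not how accurate the harmonic treatment is.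

For this pair the rule is off by 0.5 kcal/mol, a miss within the 0.7 kcal/mol that covers eight pairs in ten; the ranking is the same both times: the trifluoromethyl member lies lower in electronic energy and in free energy.

How often such an estimate holds was counted on some computed cases of the class; for further cases it may hold less often.

A basis as small as def2-SVP describes oxidised sulfur poorly. With the geometries unchanged, a better level, ωB97M-V/def2-TZVP, gives electronic reaction energies of +7.0 kcal/mol for the trifluoromethyl member and +10.6 kcal/mol for the methoxycarbonyl member. In free energy that makes -5.0 kcal/mol for the methoxycarbonyl member, which is downhill, not uphill.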